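Question: how does the step `C/C(C1OCCO1)=[C:9]1/[CH2:6][C:3](=O)[O:4]1>>CC(C1OCCO1)=[C:9]=[CH2:6].O=[C:3]=[O:4]` run, bond by bond, and how high is its barrier?

The reactant holds a four-membered ring. In that ring C3 carries the carbonyl oxygen and is joined to the ring oxygen O4 and to the methylene carbon C6. C9 links O4 to C6, and outside the ring C9 is double-bonded to a carbon that bears a methyl group and a dioxolanyl group. Two bonds break: C6-C3 and O4-C9. C6-C9 rises to a double bond in the allene, and C3-O4 rises to a double bond in carbon dioxide. As drawn, from left to right, this step is a loss of carbon dioxide from a 4-alkylidene beta-lactone to an allene.

The forecaster reasoned that stretching O4-C9 would push electron density from O4 toward the carbonyl group at C3 and would leave cation-like character on C9. The forecaster took that character to be stabilised by the adjacent double bond and by the methyl and dioxolanyl groups, but was mistaken about the double bond: C9 is itself part of it, so the cation would be vinylic, with its empty orbital orthogonal to the π bond. Breaking C6-C3 on its own would leave a poorly stabilised carbanion at C6, so the forecaster expected that bond to give way only once the fragment around C3 and O4 had begun to straighten. The forecaster concluded that O4-C9 would change before C6-C3 within a single stage. It pictured a central transition state between the closed ring and the separated fragments. The forecaster assumed that a ring of this kind would need considerable heating. From its mistaken premise about C9, it argued that the exocyclic double bond and its substituents would ease the charge separation and would lower the barrier.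

Now the path. The level is B3LYP-D3(BJ)/def2-SVP in the gas phase and the energies are given in electronic energy, unless something else is named; a barrier is counted from the minimum at the reactant end of the path. Charges are IAO charges and bond orders are Wiberg bond orders in the IAO basis. The bonds to read on the climb are C6-C3 and O4-C9: 49% into the stretch of the path in which the bonds change, the electronic energy at B3LYP-D3(BJ)/def2-SVP in the gas phase stands at 44.6 kcal/mol above the minimum at the reactant end of the path; C6-C3 is 1.69 Å long (bond order 0.72), O4-C9 is 2.12 Å long (0.33).

Where does the transition state lie? The transition state comes at 57% of the stretch of the path in which the bonds change. The blind forecast that the transition state would be central does not hold: judged by how far the bond changes have come, the transition state is late.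

How high is the barrier? The calculation gives a barrier in electronic energy above the minimum at the reactant end of the path at ωB97M-V/def2-TZVP//B3LYP-D3(BJ)/def2-SVP in the gas phase that comes to 50.4 kcal/mol. Beside it stands a barrier in electronic energy above the minimum at the reactant end of the path at B3LYP-D3(BJ)/def2-SVP in the gas phase that comes to 46.4 kcal/mol. The blind forecast of 36.0 kcal/mol for the barrier in electronic energy above the minimum at the reactant end of the path at B3LYP-D3(BJ)/def2-SVP in the gas phase was 10.4 kcal/mol too low.

Do C6-C3 and O4-C9 change together or one after the other? The blind forecast that O4-C9 would change before C6-C3 along the path holds: along the path O4-C9 changes before C6-C3. O4-C9 reaches half of its change at 40% of the stretch of the path in which the bonds change, and C6-C3 reaches half of its change at 63% of that stretch. On the overall shape of the path, the blind forecast that the path would run in one stage holds: the path runs in one stage.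

Once more the bonds to read are C6-C3 and O4-C9: 96% into the stretch of the path in which the bonds change, the electronic energy at B3LYP-D3(BJ)/def2-SVP in the gas phase stands at 23.3 kcal/mol above the minimum at the reactant end of the path; C6-C3 is 2.23 Å long (bond order 0.10), O4-C9 is 2.43 Å long (0.02). At 96% of that stretch the path is not yet at its end: the energy there lies 24.2 kcal/mol above the minimum at the product end of the path. The step shows a reaction energy in electronic energy between the minima at the two ends of the path at B3LYP-D3(BJ)/def2-SVP in the gas phase that comes to -0.9 kcal/mol.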